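`C[CH:1]=[C:5]=O.C[CH:4]=[C:7]=O`

Start with the groups. Each of the two molecules has one methyl group, and it stands on the end carbon of a three-atom chain: on C1 in `C[CH:1]=[C:5]=O` and on C4 in `C[CH:4]=[C:7]=O`. Besides the methyl group, C1 and C4 each carry one hydrogen. Their neighbours carry neither: C5 lies between C1 and an oxygen, double-bonded to both, and C7 lies in just the same way between C4 and its own oxygen. Both reactants are one compound, methylketene, `CC=C=O`, and only the labels tell the two molecules apart. The drawings show no ring, no formal charge and no heteroatom beyond the two oxygens.

Now the change itself, written out with labels: `C[CH:1]=[C:5]=O.C[CH:4]=[C:7]=O>>C[C@H:1]1[C:5](=O)[C@H:4](C)[C:7]1=O`. The methyl-bearing carbon of each molecule bonds to the carbonyl carbon of the other one: C1-C7 forms, and C5-C4 forms. In the same step, C1-C5 drops to a single bond, and C4-C7 drops to a single bond. Nothing breaks outright in the drawing, and every atom of both molecules ends up in the one product. Neither oxygen gains a new partner.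

The product is `C[C@H:1]1[C:5](=O)[C@H:4](C)[C:7]1=O`. Its ring is a four-membered carbon ring, in the order C1, C5, C4, C7. C1 and C4 are not bonded to each other; each is joined to both C5 and C7. Each methyl group stays on its original carbon as a substituent on the ring, next to the hydrogen that carbon already had, and the drawing specifies the configuration at both C1 and C4. C5 and C7 keep their oxygens, now as two ketone groups in the ring, and they alternate with the two methyl-bearing carbons around it.

A card of this reaction's class is counted over 40 reactions that we have computed ourselves, each with a path that joins its two ends; each is, as drawn, a [2+2] cycloaddition of two ketenes to a cyclobutane-1,3-dione; all of them pair two ketenes with at most one group each. Energies are electronic energies at ωB97M-V/def2-TZVP//B3LYP-D3(BJ)/def2-SVP in the gas phase; a barrier counts from the separated molecules. From 8.6 kcal/mol to 20.6 kcal/mol run the middle eight tenths of the card's barriers; the median of all is 16.1 kcal/mol. Tried on its own members, each left out in turn, the median of the others misses the calculated barrier by 4.3 kcal/mol on the mean; 25% of these estimates lie within two kcal/mol. For this reaction the estimate, the median of the other members, is 15.8 kcal/mol. Calculated, the barrier is 18.2 kcal/mol. Against the card's middle eight tenths this barrier lies inside the span. The estimate missed by 2.4 kcal/mol, too low; that is smaller than the card's mean error of 4.3 kcal/mol. At the saddle point, C1-C7: between 1.70 Å and 1.91 Å in eight of ten of the card's reactions, 1.76 Å by the card's estimate, 1.71 Å in the calculation; C5-C4: between 2.57 Å and 2.84 Å in eight of ten of the card's reactions, 2.71 Å by the card's estimate, 2.69 Å in the calculation. The saddle point is central, judged by how far the bond changes have come.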